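The bonds to be made and broken stand in `C[N:5]=[C:10]=[N:7]C.C1COC([C:2](=[O:8])[OH:1])O1>>C[NH:5]/[C:10](=[N:7]/C)[O:8][C:2](C1OCCO1)=[O:1]`: N5-H1 and C10-O8 are new on the product side, and O1-H1 is gone. As drawn, from left to right, this step is an addition of a carboxylic acid to a carbodiimide over a ring of six, giving the O-acylisourea. Two molecules stand on the left, and neither carries a formal charge. The carbodiimide `C[N:5]=[C:10]=[N:7]C` has C10 at its centre, joined by double bonds to N5 and to N7, and each of these nitrogen atoms carries a methyl group. In the carboxylic acid `[O:8]=[C:2]([OH:1])C1OCCO1`, the acid carbon C2 is doubly bonded to O8 and singly bonded to O1, and O1 carries H1. C2 stands on a ring carbon that lies between two ring oxygen atoms. That ring has five members: three carbon atoms and two oxygen atoms. One molecule stands on the right, `C/[N:7]=[C:10](/[NH:5]C)[O:8][C:2](=[O:1])C1OCCO1`. H1 is bonded there to N5, which also keeps its methyl group, and N5-C10 drops to a single bond. O8 forms the link between C10 and C2, and O8-C2 drops to a single bond. C2-O1 rises to a double bond. The two oxygen atoms of the acid exchange their roles: O1, the hydroxyl oxygen on the left, is the carbonyl oxygen on the right, and O8, the carbonyl oxygen on the left, is the bridging oxygen on the right. Throughout this class two molecules become one; energies, geometries and harmonic frequencies alike come from B3LYP-D3(BJ)/def2-SVP, gas phase; each reaction energy is the difference between the separate, relaxed molecules of the two sides: what the product side has, less what the reactant side has; 298.15 K, every species an ideal gas at 1 atm. This step's reaction energy: -21.1 kcal/mol in electronic energy, -7.1 kcal/mol in free energy; the correction is +14.0 kcal/mol. Two molecules end as one, so free motion has turned into vibration: the entropy term alone comes to +12.1 kcal/mol; beside the entropy term stands +1.9 kcal/mol of zero-point energy and thermal enthalpy. Class aside, over 22,021 computed steps in which two molecules become one, none larger than 28 non-hydrogen atoms, +18.1 kcal/mol is the median correction, and from +16.1 kcal/mol to +19.7 kcal/mol lie four in five; so a step of no known class is estimated by its electronic reaction energy plus 18.1 kcal/mol, with 2.0 kcal/mol as the margin. That count is mostly of cycloadditions, though, and a whole class of any kind can lie outside its margin, often at about 15 kcal/mol. Among 49 counted steps of this class the median correction is +15.1 kcal/mol; +14.5 kcal/mol to +16.5 kcal/mol holds four in five; this step lies under that range. To estimate the reaction energy in free energy of a further step of this class, add 15.1 kcal/mol to its electronic reaction energy and allow 1.4 kcal/mol (how far that range reaches from its median); both margins are on the correction between the two kinds of energy, neither on the level's own error. For this step the coarser estimate is -3.0 kcal/mol, the computed value -7.1 kcal/mol: 4.1 kcal/mol away, outside the coarser rule's margin of 2.0 kcal/mol. The class's rule on this step: -21.1 kcal/mol plus 15.1 kcal/mol gives -6.0 kcal/mol, 1.1 kcal/mol from the computed -7.1 kcal/mol, inside the class's margin of 1.4 kcal/mol; of the two the class's rule lands nearer; since the class's margin is the longer side of the class's range, a step beyond the end nearer the median can still lie inside that margin.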